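Let us start with what the drawing gives us. On one side of the board stands `C=CC[N:5]=[N+:3]=[N-:6]`: a chain of three nitrogens, N5, N3 and N6, with an allyl group on N5 and nothing on N6. On the other side stands `C[C:9]([N+](=O)[O-])=[CH2:8]`: C8 is a bare methylene end, and C9 carries a methyl group and a nitro group. Each end of the azide has to find one end of the double bond, and N5, N3, N6, C8 and C9 then make up a five-membered ring.

We can do that in two ways. On the substituted carbon at terminal nitrogen path, `C=CC[N:5]=[N+:3]=[N-:6].C[C:9]([N+](=O)[O-])=[CH2:8]>>C=CC[N:5]1[N:3]=[N:6][C@:9](C)([N+](=O)[O-])[CH2:8]1`, N5-C8 forms and N6-C9 forms, and we arrive at `C=CCN1C[C@@](C)([N+](=O)[O-])N=N1`. On the substituted carbon at substituted nitrogen path, `C=CC[N:5]=[N+:3]=[N-:6].C[C:9]([N+](=O)[O-])=[CH2:8]>>C=CC[N:5]1[N:3]=[N:6][CH2:8][C@@:9]1(C)[N+](=O)[O-]`, the pairing is crossed: N5-C9 forms and N6-C8 forms, and we arrive at `C=CC[N:5]1[N:3]=[N:6][CH2:8][C@@:9]1(C)[N+](=O)[O-]`. In both, C8-C9 and N3-N5 drop to single bonds.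

Which end should go where? The forecaster reasoned that the nitro group would pull density out of the double bond. It reasoned that C8 would be the most electrophilic site, with the largest lobe of the empty frontier orbital. The forecaster thought that the azide would be the nucleophilic partner. Its filled frontier orbital was mistakenly thought to be polarised toward N6; in an azide, that orbital is largest on the substituted nitrogen, here N5. From that mistaken premise, the forecaster argued that N6 should reach for C8, while N5 should close onto C9. On the same premise, the other pairing was expected to be the wrong match of both orbital coefficients. The forecaster expected that the substituted carbon at substituted nitrogen path would have the lower barrier. It also guessed a figure for the gap between the two barriers.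

Before we read any energy, we fix the convention: what follows is electronic energy at ωB97M-V/def2-TZVP on geometries from B3LYP-D3(BJ)/def2-SVP in the gas phase wherever nothing else is named, with each barrier counted from the separated molecules. The ordering of the two paths: the blind forecast that the substituted carbon at substituted nitrogen path would have the lower barrier does not hold: the barrier in electronic energy above the separated molecules at ωB97M-V/def2-TZVP//B3LYP-D3(BJ)/def2-SVP in the gas phase on the substituted carbon at substituted nitrogen path, 17.4 kcal/mol, is higher than that on the substituted carbon at terminal nitrogen path, 15.5 kcal/mol. The blind forecast of 2.5 kcal/mol for the gap by which the substituted carbon at substituted nitrogen path would lie below the other, both barriers taken in electronic energy above the separated molecules at ωB97M-V/def2-TZVP//B3LYP-D3(BJ)/def2-SVP in the gas phase, came out 4.4 kcal/mol too large.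

Setting the two saddle points side by side, the barrier in electronic energy above the separated molecules at ωB97M-V/def2-TZVP//B3LYP-D3(BJ)/def2-SVP in the gas phase of the substituted carbon at substituted nitrogen path lies 1.9 kcal/mol above that of the substituted carbon at terminal nitrogen path. The substituted carbon at terminal nitrogen path is favoured over the substituted carbon at substituted nitrogen path, of the paths computed.

Now the products. The reaction energy in electronic energy between the separate, relaxed molecules of the two sides at ωB97M-V/def2-TZVP//B3LYP-D3(BJ)/def2-SVP in the gas phase on the substituted carbon at substituted nitrogen path, -32.8 kcal/mol, is lower than that on the substituted carbon at terminal nitrogen path, -31.1 kcal/mol.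

Next we walk up to each saddle point and look at the two forming bonds, and here the bond orders are of Wiberg's kind, in the IAO basis, at B3LYP-D3(BJ)/def2-SVP. We take the pairing that joins N5 to C8 and N6 to C9: N5-C8 stands at 40% of its change in bond order at the transition state of the substituted carbon at terminal nitrogen path, and N6-C9 stands at 28% of its change in bond order. Then the crossed pairing: N5-C9 stands at 30% of its change in bond order at the transition state of the substituted carbon at substituted nitrogen path, and N6-C8 stands at 43% of its change in bond order.

How far along the way do the two saddle points stand? The transition state is early in both paths. And how do the two new bonds share the work on each path? The two paths are about the same in the mean share of their change in bond order that the two forming bonds have made and the synchronicity, all at the transition state.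

One remaining comparison takes the energies from the geometry calculation itself: the barrier in electronic energy above the separated molecules at B3LYP-D3(BJ)/def2-SVP in the gas phase on the substituted carbon at substituted nitrogen path, 9.8 kcal/mol, is higher than that on the substituted carbon at terminal nitrogen path, 8.3 kcal/mol.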